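`C=CC[N+:4](=[CH2:9])[O-:6].Br[C:2]#[CH:3]`

C9-C3 and O6-C2 are the bonds to be made in `C=CC[N+:4](=[CH2:9])[O-:6].Br[C:2]#[CH:3]>>C=CC[N:4]1[CH2:9][CH:3]=[C:2](Br)[O:6]1`, and no bond breaks. C9-N4 drops to a single bond, and C3-C2 drops to a double bond. The left-hand partner is a nitrone: N4 carries a formal positive charge, a double bond to the methylene carbon C9, a single bond to O6 with its formal negative charge, and an allyl group. The other partner is bromoacetylene, a two-carbon unit with a triple bond between C2, which bears the bromine, and C3, which bears the hydrogen. Reading the nitrone along its three-atom chain gives C9, N4, O6, and the two ends of that chain, C9 and O6, are the atoms that take up new bonds. The alkyne offers its two carbons to those ends, so a three-atom unit and a two-atom unit close to one ring. The pairing as drawn is this: C9 joins the hydrogen-bearing C3, and O6 joins the bromine-bearing C2. The product therefore has the ring N4, C9, C3, C2, O6, five atoms in all, with the ring oxygen bonded directly to the bromine-bearing carbon. In that ring C9 is a saturated methylene carbon, C3 and C2 are the two ends of the one double bond, and N4 and O6 carry no formal charge. N4-O6 is drawn as a single bond on both sides of the arrow, and it stays in the ring. The allyl group on N4 keeps its terminal carbon-carbon double bond as drawn, and none of its atoms enters the new ring. At the saddle point of this step the reacting atoms C9, N4, O6, C2 and C3 form a ring of five atoms. How high is the barrier to this saddle point?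

No structure was relaxed in a solvent: each number there rests on single points at the gas-phase geometries and is set against the gas phase; energies are electronic, at B3LYP-D3(BJ)/def2-SVP, the barrier counted from the complex of the two partners; 0.5 kcal/mol or less counts as about the same. The calculation gives a barrier of 10.8 kcal/mol in the gas phase for this step. In acetonitrile the conductor-like model raises the barrier by 1.6 kcal/mol and SMD raises it by 0.3 kcal/mol: the second counts as about the same as in the gas phase. In toluene the conductor-like model raises the barrier by 0.9 kcal/mol and SMD lowers it by 0.1 kcal/mol: the second counts as about the same as in the gas phase. In the conductor-like model the barrier comes out 0.7 kcal/mol higher in acetonitrile than in toluene. By charge is meant the IAO charge. The labelled atoms are C9, N4 and O6 of the nitrone and C3 and C2 of bromoacetylene; at them C9-C3 and O6-C2 form, C9-N4 drops to a single bond, and C3-C2 drops to a double bond. The labelled atoms bear 0.24 e less charge, whatever its sign, at the transition state than at the reactant end of the path. In every 100 steps computed alike whose labelled atoms bear over 0.10 e less charge, signs aside, at the transition state, acetonitrile in the conductor-like model lowers the barrier in 31, raises it in 32 and leaves it about the same in 37: this step belongs to the 32 with the higher barrier; in SMD acetonitrile leaves this step's barrier about the same.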